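How high is the barrier for the step `Fc1cccc(-c2cc[c:4]([N+:3]#[C-:9])cc2)c1>>Fc1cccc(-c2cc[c:4]([C:9]#[N:3])cc2)c1`, in which an aryl isocyanide becomes the nitrile?

Start with the bonds that have to change: C4-C9 forms and C4-N3 breaks. Those two make up the whole list. Now read the left-hand structure atom by atom. C4 is a carbon of a benzene ring, and it carries no hydrogen on either side of the reaction: its neighbours are two ring carbons and the attached group. In the reactant that neighbour is N3, which is tied to the terminal carbon C9 by a triple bond. The drawing gives N3 a formal positive charge and C9 a formal negative charge, and C9 has no other neighbour. In the product the same three atoms are connected differently: C4 holds C9, C9 holds N3 by a triple bond, N3 is the terminal atom, and neither of the two bears a formal charge.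

No atom enters or leaves. The drawn reaction has one molecule on each side, and the two are isomers. The ring that bears C4 is joined, para to C4, to a second benzene ring, and that second ring has a fluorine meta to the link between the rings. Neither ring changes any other bond as drawn. What remains to ask is what the passage from one connection to the other costs.

Energies are electronic, at B3LYP-D3(BJ)/def2-SVP; the barrier is counted from the minimum at the reactant end of the path; each number in a solvent rests on single points at the gas-phase geometries and is set against the gas phase; 0.5 kcal/mol or less counts as about the same. For the passage from the isocyanide to the nitrile, the calculation arrives at a barrier of 42.0 kcal/mol in the gas phase. The saddle point on this path lies between the isocyanide with C4 on N3 and the nitrile with C4 on C9. In the conductor-like model acetonitrile raises the barrier by 0.2 kcal/mol and toluene raises it by 0.1 kcal/mol: both count as about the same as in the gas phase. N3 stays bonded to C9 on both sides of the reaction. In SMD acetonitrile lowers the barrier by 0.5 kcal/mol and toluene lowers it by 0.3 kcal/mol: both count as about the same as in the gas phase. The two continuum models part most for acetonitrile: SMD gives a barrier 0.7 kcal/mol lower than the conductor-like model. The fluorine-bearing ring holds none of the atoms that change a bond. By charge is meant the IAO charge. The labelled atoms, as drawn, are the ring carbon C4, the nitrogen N3 and the carbon C9, and at them C4-N3 breaks and C4-C9 forms. Signs aside, the labelled atoms bear about as much charge at the transition state as at the reactant end of the path. Take 100 steps computed alike whose labelled atoms bear about as much charge, signs aside, at the transition state: acetonitrile in the conductor-like model lowers the barrier in 51 of them, leaves it about the same in 33 and raises it in 16; this step is among the 33 with about the same barrier; in SMD acetonitrile leaves this step's barrier about the same.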